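`[CH:7]#[N+:3][NH-:4].C[C:6](C)=[CH:5]C1CC1`

Start with the ring of five reacting atoms at the saddle point of this step: C7, N3, N4, C5 and C6, in the reaction `[CH:7]#[N+:3][NH-:4].C[C:6](C)=[CH:5]C1CC1>>C[C:6]1(C)[CH:7]=[N:3][NH:4][C@@H:5]1C1CC1`. As drawn, from left to right, this step is a 1,3-dipolar cycloaddition of a nitrile imine to an alkene.

What can you read off the drawing? Two molecules stand on the left. In one of them, C7 carries a hydrogen and is drawn with a triple bond to N3, which bears the positive charge, while N4 carries a hydrogen and bears the negative charge. In the other, C6 carries two methyl groups, C5 carries a hydrogen and a cyclopropyl ring, and a double bond joins these two carbons. Which bonds must change? Two bonds form, C7-C6 and N4-C5. C6-C5 drops to a single bond. On the right, C7-N3 is drawn as a double bond.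

Where does the geometry come from? The saddle point and the minima on both sides were optimised at B3LYP-D3(BJ)/def2-SVP, and every other level here is a single point on those geometries. That leaves you two open questions. How far does the barrier of this step differ from level to level? And how far does the reaction energy differ? What follows is electronic energy at B3LYP-D3(BJ)/def2-SVP in the gas phase, with each barrier counted from the separated molecules, wherever nothing else is named.

Take the shifts ahead of the barriers. What does the dispersion term do? At B3LYP-D3(BJ)/def2-SVP, in electronic energy, the D3(BJ) dispersion term lowers the barrier, counted from the separated molecules, by 7.4 kcal/mol. What happens on going to M06-2X/6-31G(d)? Set against B3LYP-D3(BJ)/def2-SVP, M06-2X/6-31G(d)//B3LYP-D3(BJ)/def2-SVP raises the barrier, counted from the separated molecules, by 1.6 kcal/mol; both barriers are in electronic energy in the gas phase. And on going to ωB97M-V/def2-TZVP? Set against B3LYP-D3(BJ)/def2-SVP, ωB97M-V/def2-TZVP//B3LYP-D3(BJ)/def2-SVP raises the barrier, counted from the separated molecules, by 3.6 kcal/mol; both barriers are in electronic energy in the gas phase.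

Now you can write down the barriers themselves, in the same order. Take the geometry's own level to begin with: the step has a barrier of 8.0 kcal/mol above the separated molecules, in electronic energy at B3LYP-D3(BJ)/def2-SVP in the gas phase. With the dispersion term left out, the step has a barrier of 15.4 kcal/mol above the separated molecules, in electronic energy at B3LYP/def2-SVP//B3LYP-D3(BJ)/def2-SVP in the gas phase. Next comes a barrier of 9.6 kcal/mol above the separated molecules, in electronic energy at M06-2X/6-31G(d)//B3LYP-D3(BJ)/def2-SVP in the gas phase. The list closes with a barrier of 11.6 kcal/mol above the separated molecules, in electronic energy at ωB97M-V/def2-TZVP//B3LYP-D3(BJ)/def2-SVP in the gas phase.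

What about the two ends of the path? Go through the same four levels once more. The geometry's own level gives a -61.0 kcal/mol reaction energy between the separate, relaxed molecules of the two sides, in electronic energy at B3LYP-D3(BJ)/def2-SVP in the gas phase. With the dispersion term left out, you have a -53.3 kcal/mol reaction energy between the separate, relaxed molecules of the two sides, in electronic energy at B3LYP/def2-SVP//B3LYP-D3(BJ)/def2-SVP in the gas phase. Next comes a -71.1 kcal/mol reaction energy between the separate, relaxed molecules of the two sides, in electronic energy at M06-2X/6-31G(d)//B3LYP-D3(BJ)/def2-SVP in the gas phase. The list closes with a -67.6 kcal/mol reaction energy between the separate, relaxed molecules of the two sides, in electronic energy at ωB97M-V/def2-TZVP//B3LYP-D3(BJ)/def2-SVP in the gas phase.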